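Acetic acid, `C[C:2](O)=[O:3]`, carries a methyl group and a hydroxyl group on its carbonyl carbon C2, whose double bond runs to O3. Acetamide, `O=[C:7]([NH2:4])[CH3:8]`, carries a carbonyl oxygen and the methyl carbon C8 on C7, along with the amide nitrogen N4, which bears H4 and a second hydrogen. The step as drawn is `C[C:2](O)=[O:3].O=[C:7]([NH2:4])[CH3:8]>>O=[C:7]=[NH:4].C[C:2](O)([OH:3])[CH3:8]`. Sorted by what happens to the bonds, this step stands with steps that start from two molecules, from a public data set, recomputed alike, in which likewise a carbon-carbon bond forms, a hydrogen-oxygen bond forms, a carbon-carbon bond breaks, a hydrogen-nitrogen bond breaks, a carbon-nitrogen single bond becomes a double bond and a carbon-oxygen double bond becomes a single bond. In the steps of one class the same bonds change and the same ones share an atom; the members have at most 10 non-hydrogen atoms. The reacting sites are the carbonyl group of the acid, C2 and O3, and the chain C8, C7 and N4 of the amide, with H4 on its nitrogen. The methyl group of acetamide passes from C7 to C2: C8-C7 breaks and C2-C8 forms. H4 passes from nitrogen to oxygen: N4-H4 breaks and O3-H4 forms. C7-N4 rises to a double bond, and C2-O3 drops to a single bond. At the saddle point the reacting atoms C2, O3, H4, N4, C7 and C8 form a ring of six atoms. One product is isocyanic acid, in which C7 bears double bonds to its oxygen and to N4, and N4 bears one hydrogen. The other is propane-2,2-diol, in which C2 bears two methyl groups and two hydroxyl groups. On geometries from B3LYP-D3(BJ)/def2-SVP throughout: electronic energies in the gas phase, with barriers from the separated molecules. Between B3LYP-D3(BJ)/def2-SVP and ωB97M-V/def2-TZVP this step's barrier moves by +6.8 kcal/mol: from 78.2 kcal/mol to 85.0 kcal/mol. Over 98 steps of the class, computed alike, that change has a median of +10.1 kcal/mol; its middle eight tenths run from +8.2 kcal/mol to +12.1 kcal/mol: this step lies under the lower end of that span. For a next step of this class computed alike, add the class's median to its barrier at B3LYP-D3(BJ)/def2-SVP and allow 2.0 kcal/mol either way for the barrier at ωB97M-V/def2-TZVP: of the steps counted, eight of ten or more bear that out. Taken as it is, this step's barrier at B3LYP-D3(BJ)/def2-SVP misses the one at ωB97M-V/def2-TZVP by 6.8 kcal/mol; the sum with the median, 88.3 kcal/mol, is 3.3 kcal/mol off, outside the allowance. This step belongs to the 98 steps counted.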